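The first thought on seeing the structures goes to the six-membered ring and to what leaves it: `COc1ccc([C:9]2=[CH:1][CH2:6][O:7][S@:4](=O)[CH2:8]2)cc1>>COc1ccc([C:9]([CH:1]=[CH2:6])=[CH2:8])cc1.O=[S:4]=[O:7]`. As drawn, from left to right, this step is a retro-hetero-Diels-Alder loss of sulfur dioxide from a sultine to a diene.

The ring of the reactant runs from C9 through C1, C6, O7, S4 and C8 back to C9, with a double bond between C9 and C1. S4 carries a further oxygen outside the ring, and C9 carries a para-methoxyphenyl ring. Two ring bonds break, C8-S4 and C6-O7. The sulfur atom leaves with both its oxygens, and the four carbons C8, C9, C1 and C6 stay behind as a chain. C9-C1 drops to a single bond, while C8-C9, C1-C6 and O7-S4 rise to double bonds.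

The forecaster reasoned that the aryl group on C9 should lower the barrier because its ring would conjugate with the forming diene. The forecaster thought that a small stable molecule leaving a weakly bonded ring should also ease the climb. The forecaster inferred a figure for the barrier from those two points. The forecaster judged the carbon-oxygen bond to be the stronger of the two ring bonds. It reasoned that the carbon-sulfur bond to a sulfinyl sulfur should be long and weak. The forecaster expected the carbon-oxygen bond to lengthen clearly at the saddle point and the carbon-sulfur bond to lengthen somewhat more. The forecaster concluded that the saddle point should stand roughly midway in bond breaking and so be central.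

Now the calculated transition state. The reacting atoms form a ring of six atoms at the transition state, on an endo path. The calculation finds a saddle point with a single imaginary frequency of 355i cm-1. Of the stretching of the two breaking bonds in the imaginary mode, C6-O7 makes up 78%.

Take the sulfur side of the ring. The path starts from a C8-S4 distance of 1.84 Å at the reactant end of the path and reaches a C8-S4 distance of 2.18 Å at the transition state. The forecast of 2.45 Å for C8-S4 is 0.27 Å longer than the calculated value. On the oxygen side the path runs from a C6-O7 distance of 1.43 Å at the reactant end of the path to a C6-O7 distance of 2.02 Å at the transition state. The forecast of 2.05 Å for C6-O7 is 0.03 Å longer than the calculated value and counts as a hit. The guess that the carbon-sulfur bond would lengthen more than the carbon-oxygen bond does not hold.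

How far have the bonds come at that point? Charges are IAO charges and bond orders are Wiberg bond orders in the IAO basis, at B3LYP-D3(BJ)/def2-SVP. The two breaking bonds stand at a bond order of 0.47 for C8-S4 at the transition state and a bond order of 0.36 for C6-O7. The carbon chain shows a bond order of 1.29 for C8-C9, a bond order of 1.46 for C1-C6 and a bond order of 1.38 for C9-C1. The sulfur fragment shows a bond order of 1.10 for O7-S4. Counted between the two ends of the path, C8-S4 stands at 50% of its change in bond order, and C6-O7 stands at 64% of its change in bond order. On average the two breaking bonds stand at 57% of their change in bond order. The balance between the two cleavages comes as a synchronicity of 0.88 at the transition state. The blind forecast that the transition state would be central holds: the transition state is central. Along the path the bonds change in one stage.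

The atoms of the carbon-oxygen bond carry charges worth following. At O7 the path carries -0.56 e on O7 at the reactant end of the path and then -0.71 e on O7 at the transition state. At C6 it carries -0.05 e on C6 at the reactant end of the path and then -0.13 e on C6 at the transition state.

The energy of the step remains. The level is ωB97M-V/def2-TZVP//B3LYP-D3(BJ)/def2-SVP in the gas phase and the energies are given in electronic energy, unless something else is named; a barrier is counted from the reactant at its lowest located minimum. Reactant and products differ by a reaction energy of 10.1 kcal/mol in electronic energy between the separate, relaxed molecules of the two sides at ωB97M-V/def2-TZVP//B3LYP-D3(BJ)/def2-SVP in the gas phase. Two solvents enter next. Going from the gas phase to the SMD (solvation model based on density) continuum model of acetonitrile at B3LYP-D3(BJ)/def2-SVP, in electronic energy, moves the barrier, counted from the reactant at its lowest located minimum, by 0.2 kcal/mol, which counts as about the same. Going from the gas phase to the SMD (solvation model based on density) continuum model of toluene at B3LYP-D3(BJ)/def2-SVP, in electronic energy, moves the barrier, counted from the reactant at its lowest located minimum, by 0.4 kcal/mol, which counts as about the same. The height of the climb itself comes at the end. Keeping the structures of the saddle point and of the minima on both sides as B3LYP-D3(BJ)/def2-SVP gave them, the barrier in electronic energy above the reactant at its lowest located minimum in the gas phase is 18.4 kcal/mol at B3LYP-D3(BJ)/def2-SVP, 25.2 kcal/mol at M06-2X/6-311+G(d,p), 23.4 kcal/mol at M06-2X/def2-TZVP, 23.0 kcal/mol at ωB97X-D/6-311+G(d,p) and 22.5 kcal/mol at ωB97M-V/def2-TZVP. The blind forecast of 27.0 kcal/mol for the barrier in electronic energy above the reactant at its lowest located minimum at ωB97M-V/def2-TZVP//B3LYP-D3(BJ)/def2-SVP in the gas phase lies 4.5 kcal/mol over the calculated value.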